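In `C[Si](C)(C)C[NH2+:7][BH3-:5].[CH2:8]=[O:6]>>C[Si](C)(C)C[NH:7][BH2:5].[CH3:8][OH:6]` the bonds to make are H7-O6 and H5-C8, and the bonds to break are H7-N7 and B5-H5. As drawn, from left to right, this step is a transfer of two hydrogens from an amine borane to a carbonyl group. The amine borane is neutral overall: N7 carries a formal plus charge and B5 a formal minus charge. N7 bears the trimethylsilylmethyl group, H7 and one further hydrogen; B5 bears H5 and two further hydrogens. The carbonyl partner is formaldehyde, with two hydrogens on C8. H5 passes from boron to carbon, and H7 passes from nitrogen to oxygen. C8-O6 drops to a single bond in the methanol product. The other product has N7 with one hydrogen and B5 with two, and neither atom has a formal charge. The zero of every barrier is the separated molecules; the barriers told here are electronic energies, all at B3LYP-D3(BJ)/def2-SVP; a solvent model enters by single points alone, on the geometries optimised in the gas phase. This step's barrier is 3.1 kcal/mol in a conductor-like polarizable continuum model of acetonitrile and 3.8 kcal/mol in the SMD (solvation model based on density) continuum model of acetonitrile: a change of +0.7 kcal/mol. In the class as counted, 292 steps, this change of model moves the barrier by +1.4 kcal/mol in the median; +1.1 kcal/mol to +1.6 kcal/mol covers eight of ten steps; this step, itself counted, lies below that span. Turning to a further step of this class, its barrier in the conductor-like model of acetonitrile plus 1.4 kcal/mol stands for the one in the SMD model of acetonitrile, plus or minus 0.3 kcal/mol, the farthest that the span runs from its median; the margin is as wide as the shift scatters in the class and says nothing of a model's accuracy. For the step at hand, 3.1 kcal/mol plus 1.4 kcal/mol gives 4.5 kcal/mol; the barrier computed in the SMD model of acetonitrile is 3.8 kcal/mol, so that 0.7 kcal/mol lies between the two, outside the margin; the barrier in the conductor-like model of acetonitrile, left as it is, lies just as far from the value computed in the SMD model of acetonitrile, 0.7 kcal/mol. On the same geometries the more reliable ωB97M-V/def2-TZVP puts this step's gas-phase barrier 7.6 kcal/mol higher than B3LYP-D3(BJ)/def2-SVP does.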